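`C[S:3]c1ccoc1.Fc1ccc([C:9](=[O:8])[O:4][OH:7])cc1`

Student: Which bonds have to change when this sulfide meets this peracid, and how far does the barrier of the step depend on the kind of calculation?

Tutor: The bonds to be made are S3-O7 and H7-O8, the bonds to be broken are O7-H7 and O7-O4, and every one of those atoms except the hydrogen carries its label in the reaction as drawn: `C[S:3]c1ccoc1.Fc1ccc([C:9](=[O:8])[O:4][OH:7])cc1>>C[S@:3](c1ccoc1)=[O:7].Fc1ccc([C:9]([OH:8])=[O:4])cc1`. The step drawn here, read from left to right, is an oxidation of a sulfide or thiophene at sulfur by a peracid.

Let us take the left side one molecule at a time. The sulfide has a furan ring, five atoms with one ring oxygen. S3 has two neighbours, a methyl group and a ring carbon, and between that ring carbon and the ring oxygen stands one further ring carbon. S3 bears no oxygen yet. The peracid has a benzene ring with a fluorine atom para to C9. C9 has a double bond to O8 and a single bond to O4, O4 is joined to O7, and O7 carries H7. So O8 and O7 are linked through C9 and O4.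

Now the changes. S3-O7 forms and O7-O4 breaks, so O7 passes from the peracid to the sulfur. O7-H7 breaks and H7-O8 forms, so H7 passes from O7 to O8. O4-C9 rises to a double bond, and C9-O8 drops to a single bond. The methyl group, the furan ring, the benzene ring and the fluorine carry none of these bonds.

What is new on the right is the oxygen on sulfur: S3 is now the stereocentre of the sulfoxide `C[S@@](=O)c1ccoc1`, drawn in one configuration, and the peracid, one oxygen poorer, is the carboxylic acid `O=C(O)c1ccc(F)cc1`.

Counted from the separated molecules: electronic energies, gas phase, geometries from B3LYP-D3(BJ)/def2-SVP throughout. 3.7 kcal/mol at B3LYP-D3(BJ)/def2-SVP, 14.1 kcal/mol at ωB97M-V/def2-TZVP: this step's barrier moves by +10.4 kcal/mol between the two. The class's own record, 68 steps computed alike: a median move of +10.6 kcal/mol, eight of ten from +9.8 kcal/mol to +12.3 kcal/mol: this step lies inside that span. In eight of ten or more of these steps the class's median, added to the barrier at B3LYP-D3(BJ)/def2-SVP, gave the barrier at ωB97M-V/def2-TZVP to within 1.7 kcal/mol: on a next step of the class computed alike allow for that much. On this step itself 3.7 kcal/mol with the median added gives 14.3 kcal/mol, 0.2 kcal/mol from the 14.1 kcal/mol at ωB97M-V/def2-TZVP: within that allowance; taken as it is, the barrier at B3LYP-D3(BJ)/def2-SVP misses that at ωB97M-V/def2-TZVP by 10.4 kcal/mol; this step is itself among the 68 steps counted.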